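I start with the drawing: `C[C:4](=[CH2:6])/[CH:7]=[CH:8]/COC/[CH:1]=[CH:2]/C>>C[C:4]1=[CH:7][C@H:8]2COC[C@@H:1]2[C@@H:2](C)[CH2:6]1`.

I read the chain from one end. C4 carries a methyl group and a double bond to C6, a methylene end. C4 also has a single bond to C7, and C7 is double-bonded to C8. C8 is tied to C1 through a methylene, an oxygen and a second methylene. C1 is double-bonded to C2, and C2 carries the other methyl group.

Now I mark what changes. C6-C2 forms. C8-C1 forms. C6-C4 drops to a single bond. C7-C8 drops to a single bond. C2-C1 drops to a single bond. C4-C7 rises to a double bond. The product has a five-membered ring holding the oxygen, fused to a six-membered carbon ring. The saddle point on this path has a trans ring fusion.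

The step drawn here, read from left to right, is an intramolecular Diels-Alder reaction.

How high would the climb be? The forecaster reasoned that neither partner was electronically activated. It reasoned that the frontier orbital gap would be large. The tether should help only by holding the ends near each other. The forecaster expected a further cost from twisting the short tether into the trans arrangement. It assumed that the count from the extended open chain would include the cost of folding.

And where would the step end? The forecaster reasoned that two new sigma bonds in place of two pi bonds would make the step strongly exothermic. It expected the methyl groups and the new fused rings to take some energy back.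

I need a convention before I touch any energy. Here the level is ωB97M-V/def2-TZVP//B3LYP-D3(BJ)/def2-SVP in the gas phase, energies are told in electronic energy and a barrier is measured from the reactant at its lowest located minimum, save where something else is named. With that settled, I go to the saddle point. The calculation reports a barrier that comes to 29.8 kcal/mol in electronic energy above the reactant at its lowest located minimum at ωB97M-V/def2-TZVP//B3LYP-D3(BJ)/def2-SVP in the gas phase. The blind forecast of 28.0 kcal/mol for the barrier in electronic energy above the reactant at its lowest located minimum at ωB97M-V/def2-TZVP//B3LYP-D3(BJ)/def2-SVP in the gas phase lies 1.8 kcal/mol under the calculated value and counts as a hit.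

Next I move the zero. The minimum at the reactant end of the path is a starting point of its own. Counting from it, I get a barrier that comes to 26.1 kcal/mol in electronic energy above the minimum at the reactant end of the path at ωB97M-V/def2-TZVP//B3LYP-D3(BJ)/def2-SVP in the gas phase.

Now I leave the zero alone and change the level. Keeping the structures of the saddle point and of the minima on both sides as B3LYP-D3(BJ)/def2-SVP gave them, the barrier in electronic energy above the reactant at its lowest located minimum in the gas phase is 25.7 kcal/mol at B3LYP-D3(BJ)/def2-SVP, 27.2 kcal/mol at B3LYP-D3(BJ)/def2-TZVP, 28.9 kcal/mol at M06-2X/6-311+G(d,p), 24.2 kcal/mol at PBE0-D3(BJ)/def2-TZVP and 29.8 kcal/mol at ωB97M-V/def2-TZVP. I take the shifts one at a time. Going from B3LYP-D3(BJ)/def2-SVP to B3LYP-D3(BJ)/def2-TZVP//B3LYP-D3(BJ)/def2-SVP, in electronic energy in the gas phase, raises the barrier, counted from the reactant at its lowest located minimum, by 1.5 kcal/mol. Next, going from B3LYP-D3(BJ)/def2-SVP to M06-2X/6-311+G(d,p)//B3LYP-D3(BJ)/def2-SVP, in electronic energy in the gas phase, raises the barrier, counted from the reactant at its lowest located minimum, by 3.2 kcal/mol. And for the third one, going from B3LYP-D3(BJ)/def2-SVP to PBE0-D3(BJ)/def2-TZVP//B3LYP-D3(BJ)/def2-SVP, in electronic energy in the gas phase, lowers the barrier, counted from the reactant at its lowest located minimum, by 1.5 kcal/mol.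

That leaves the product.

The step has a reaction energy that comes to -36.8 kcal/mol in electronic energy between the reactant and the product, each at its lowest located minimum at ωB97M-V/def2-TZVP//B3LYP-D3(BJ)/def2-SVP in the gas phase.

The blind forecast of -33.0 kcal/mol for the reaction energy in electronic energy between the reactant and the product, each at its lowest located minimum at ωB97M-V/def2-TZVP//B3LYP-D3(BJ)/def2-SVP in the gas phase lies 3.8 kcal/mol over the calculated value.

The path has a reaction energy that comes to -40.6 kcal/mol in electronic energy between the minima at the two ends of the path at ωB97M-V/def2-TZVP//B3LYP-D3(BJ)/def2-SVP in the gas phase.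

Its geometry level gives a reaction energy that comes to -37.2 kcal/mol in electronic energy between the minima at the two ends of the path at B3LYP-D3(BJ)/def2-SVP in the gas phase.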